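How much does the barrier of this step depend on the level of theory?

Let us begin with the molecule itself, `C[CH2:1][CH2:5][NH:4][NH:8]CC`. N8 carries an ethyl group and the hydrogen H8. Its neighbour N4 carries one hydrogen and a propyl chain, bonded through C5. Next along that chain stands C1, and C1 bears the terminal methyl group.

Now the step as drawn: `CC[NH:8][NH:4][CH2:5][CH2:1]C>>CC/[N:8]=[NH+:4]\[CH2-:5].C[CH3:1]`. Reading the two sides against each other, C1-H8 forms, while C5-C1 and N8-H8 break. N4-N8 rises to a double bond. On the right, N4 has a formal positive charge and C5 is a methylene end with a formal negative charge, and N8 keeps its ethyl group. The second product is ethane, made of C1, its methyl group and H8.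

At the saddle point the reacting atoms form a ring of five atoms: C1, H8, N8, N4 and C5. That saddle point and the minima on both sides were optimised at B3LYP-D3(BJ)/def2-SVP, and every other level here is a single point on those geometries. What is open? Which way does each other level shift the barrier, and by how much? How high is the barrier at each level? What does the reaction energy come to at each?

What follows is electronic energy at B3LYP-D3(BJ)/def2-SVP in the gas phase wherever nothing else is named, with each barrier counted from the minimum at the reactant end of the path. Take the shifts in turn, opening with the dispersion term of the geometry's own level. At B3LYP-D3(BJ)/def2-SVP, in electronic energy, the D3(BJ) dispersion term moves the barrier, counted from the minimum at the reactant end of the path, by 1.0 kcal/mol, which counts as about the same. Turning to the next level, in electronic energy in the gas phase, the change from B3LYP-D3(BJ)/def2-SVP to M06-2X/def2-TZVP//B3LYP-D3(BJ)/def2-SVP raises the barrier, counted from the minimum at the reactant end of the path, by 6.6 kcal/mol. One further level remains. In electronic energy in the gas phase, the change from B3LYP-D3(BJ)/def2-SVP to ωB97M-V/def2-TZVP//B3LYP-D3(BJ)/def2-SVP raises the barrier, counted from the minimum at the reactant end of the path, by 6.9 kcal/mol.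

That leaves the barriers themselves, taken in the same order of levels. On the geometries optimised at B3LYP-D3(BJ)/def2-SVP, the saddle point's and those of the minima on both sides, the barrier in electronic energy above the minimum at the reactant end of the path in the gas phase comes to 72.0 kcal/mol at B3LYP-D3(BJ)/def2-SVP, 72.9 kcal/mol at B3LYP/def2-SVP, 78.6 kcal/mol at M06-2X/def2-TZVP and 78.8 kcal/mol at ωB97M-V/def2-TZVP.

The remaining question concerns the two ends of the path. For the geometry's own level, the calculation arrives at a reaction energy in electronic energy between the minima at the two ends of the path at B3LYP-D3(BJ)/def2-SVP in the gas phase that comes to 26.0 kcal/mol. Beside it stands a reaction energy in electronic energy between the minima at the two ends of the path at B3LYP/def2-SVP//B3LYP-D3(BJ)/def2-SVP in the gas phase that comes to 24.9 kcal/mol. Then comes a reaction energy in electronic energy between the minima at the two ends of the path at M06-2X/def2-TZVP//B3LYP-D3(BJ)/def2-SVP in the gas phase that comes to 30.3 kcal/mol. The series closes with a reaction energy in electronic energy between the minima at the two ends of the path at ωB97M-V/def2-TZVP//B3LYP-D3(BJ)/def2-SVP in the gas phase that comes to 31.1 kcal/mol.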